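What could the forecaster see, and what not? It saw the reactant `[H]/N=[C:4](\[O:9]N)[CH:6]=[C:1](C)C` and the product `C[C:1](C)([O:9]N)[CH:6]=[C:4]=N`, the list of bonds that change, and the level and medium of the calculation. It saw no geometry of the saddle point and no energy.

What do the drawn structures say? In the reactant O9, which bears an amino group, is bonded to C4, the carbon that is double-bonded to nitrogen. C4 is bonded to C6, and C6 is double-bonded to C1, which bears two methyl groups. In the product O9 is bonded to C1. C1-O9 forms and C4-O9 breaks. C1-C6 drops to a single bond, and C4-C6 rises to a double bond. The reacting atoms C1, C6, C4 and O9 make a ring of four atoms at the transition state.

How did the forecaster reason toward the barrier? The forecaster reasoned that a shift of oxygen over three carbons by a four-centre arrangement would be electronically disfavoured. It thought that the lone pairs on oxygen could ease this in part. The forecaster argued that two sigma bonds to carbon are exchanged, so the barrier should come out accordingly. It reasoned that the methyl groups would steady positive character at C1 and that the imine nitrogen could take up negative character. The forecaster concluded that this polarisation would soften the barrier somewhat.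

How did it picture the transition state? The forecaster judged that the cumulated product would be the poorer of the two sides in stability. It therefore expected a late transition state. The forecaster pictured the new bond to C1 as already fairly short and the bond to C4 as stretched beyond a single bond.

What does the saddle point look like in the calculation? The geometry shows C1-O9 at 2.20 Å and C4-O9 at 2.12 Å at the transition state. For what comes next, the charges are IAO charges and the bond orders are of Wiberg's kind, in the IAO basis, at B3LYP-D3(BJ)/def2-SVP on the data set's geometries. On how far each bond has come: C1-O9 has made 34% of its change in bond order at the transition state, and C4-O9 has made 70% of its change in bond order. On the pair: the two forming and breaking bonds have made 52% of their change in bond order on average. The carbon frame shows a bond order of 1.34 for C1-C6 and a bond order of 1.39 for C4-C6. The charges come out as 0.19 e on C1, 0.32 e on C4 and -0.48 e on O9.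

How high is the barrier? On the convention: what follows is electronic energy at B3LYP-D3/TZVP in the gas phase wherever nothing else is named, with each barrier counted from the reactant as the data set optimised it on its own. The RGD1 data set reports no path followed from this saddle point at a DFT level; it assigned the saddle point to this reaction with a trained classifier; the energies, at B3LYP-D3/TZVP, are the set's own, and the bond orders and charges are ours, at B3LYP-D3(BJ)/def2-SVP on the set's geometries. The calculation gives a 63.6 kcal/mol barrier in electronic energy at B3LYP-D3/TZVP in the gas phase (above the reactant as the data set optimised it on its own). Between the two sides it gives a reaction energy in electronic energy at B3LYP-D3/TZVP in the gas phase (between the molecules of the two sides, each as the data set optimised it on its own) that comes to 18.8 kcal/mol. For the way back it gives a reverse barrier of 44.9 kcal/mol in electronic energy at B3LYP-D3/TZVP in the gas phase (above the product as the data set optimised it on its own).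

What became of the forecast, item by item? On the barrier: the blind forecast of 45.0 kcal/mol for the barrier in electronic energy at B3LYP-D3/TZVP in the gas phase (above the reactant as the data set optimised it on its own) was 18.6 kcal/mol too low. On the position of the transition state: the blind forecast that the transition state would be late does not hold: the transition state is central. On the forming bond: the blind forecast of 2.05 Å for C1-O9 at the transition state was 0.15 Å too short, which counts as a hit. On the breaking bond: the forecast of 1.95 Å for C4-O9 was 0.17 Å too short.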